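The bonds to make, in `[N-:3]=[N+:7]=[O:4].CCOC(=O)[CH:6]=[C:9](C)C>>CCOC(=O)[C@H:6]1[N:3]=[N:7][O:4][C:9]1(C)C`, are O4-C9 and N3-C6, and none is cut outright. O4-N7 drops to a single bond, and C9-C6 drops to a single bond. The step drawn here, read from left to right, is a 1,3-dipolar cycloaddition of nitrous oxide to an alkene. The nitrous oxide `[N-:3]=[N+:7]=[O:4]` is a chain of three atoms running from N3 through N7 to O4, with a formal negative charge on N3 and a formal positive charge on N7. N3 and O4 are the two ends that take new partners, and N7 in the middle takes none. The alkene `CCOC(=O)[CH:6]=[C:9](C)C` is an ethyl ester with its double bond between C6 and C9: C6 carries one hydrogen and the ester group, and C9 carries two methyl groups. The product `CCOC(=O)[C@H:6]1[N:3]=[N:7][O:4][C:9]1(C)C` is an uncharged ring of five atoms, new in that it links the chain to the alkene carbons at both ends. C6 now bears N3 beside its hydrogen and the ester group, and C9 bears O4 beside its two methyl groups. Counted from the separated molecules: electronic energies, gas phase, geometries from B3LYP-D3(BJ)/def2-SVP throughout. -3.2 kcal/mol: by so much this step's barrier moves from M06-2X/def2-TZVP, 31.6 kcal/mol, to ωB97M-V/def2-TZVP, 28.4 kcal/mol. Eight of ten of the 79 steps of its class computed alike show a move between -3.5 kcal/mol and -2.7 kcal/mol, with a median of -3.1 kcal/mol: this step lies inside that span. For a next step computed alike expect the barrier at ωB97M-V/def2-TZVP within 0.4 kcal/mol of its barrier at M06-2X/def2-TZVP plus the class's median: of the steps counted, eight of ten or more bear that out. Taken as it is, this step's barrier at M06-2X/def2-TZVP misses the one at ωB97M-V/def2-TZVP by 3.2 kcal/mol; the class's median added gives a sum of 28.5 kcal/mol, 0.1 kcal/mol away: within the allowance. This step is one of the 79 steps counted.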